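`C/[N:2]=[CH:4]/[O:8][c:5]1ccc(-c2ccccc2)cn1`

Look at two bonds: C5-N2 forms and C5-O8 breaks, in this reaction: `C/[N:2]=[CH:4]/[O:8][c:5]1ccc(-c2ccccc2)cn1>>C[N:2]([CH:4]=[O:8])[c:5]1ccc(-c2ccccc2)cn1`. As drawn, from left to right, this step is a Chapman rearrangement.

What do you have on the left? You have an imidate. O8 is singly bonded to C4 and to C5. C4 carries one hydrogen and a double bond to N2, and N2 bears a methyl group. The aryl group on O8 is a pyridine, a six-membered ring with one nitrogen atom. C5 is the ring carbon right next to that ring nitrogen, and its other ring neighbour is a carbon bearing one hydrogen. A phenyl group stands para to C5.

And what do you have on the right? You have a formamide. N2 is bonded to the methyl carbon, to C4 and to C5, and C4 is bonded to one hydrogen and to O8. The pyridine ring is now an aryl group on nitrogen, with C5 as its point of attachment. Left and right are isomers, and both are uncharged as drawn.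

Which atom changes partner? C5 passes from O8 to N2. Where do those two atoms sit in the reactant? Both are bonded to C4, so C5 changes from one neighbour of C4 to the other. What happens at C4 itself? C4-N2 drops to a single bond, and O8-C4 rises to a double bond.

The geometries come from B3LYP-D3(BJ)/def2-SVP and stay the same at both levels; the energies are electronic, in the gas phase; by reaction energy is meant the difference between the reactant and the product, each at its lowest located minimum. For this step the calculation gives a reaction energy of -21.7 kcal/mol at M06-2X/def2-TZVP and of -22.1 kcal/mol at ωB97M-V/def2-TZVP, a shift of -0.4 kcal/mol. In this class, with 151 steps counted, the median shift is -1.2 kcal/mol, with eight of ten between -1.7 kcal/mol and -0.7 kcal/mol; this step is among those counted and lies over that span. For a further step in this class, take 1.2 kcal/mol off its reaction energy at M06-2X/def2-TZVP to estimate the one at ωB97M-V/def2-TZVP, usually to within 0.5 kcal/mol, that span's farthest reach from its median; that margin is on the change of level alone. Worked on this step, -21.7 kcal/mol less 1.2 kcal/mol makes -22.9 kcal/mol, where ωB97M-V/def2-TZVP gives -22.1 kcal/mol; the two values lie 0.8 kcal/mol apart, outside the margin.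

How often such an estimate holds was counted on some computed cases of the class; for further cases it may hold less often.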